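A: Start from the drawing, `[H]/N=[C:8]([C:4](=O)[OH:9])/[C:7](C)=[CH:2]\C`. C8 is the imine carbon. It carries the carboxyl carbon C4 on one side and the alkene carbon C7 on the other. C7 bears a methyl group and is doubly bonded to C2, which has a methyl group and a hydrogen of its own.

B: And the acid hydrogen?

A: H9 sits on O9, the hydroxyl oxygen of the carboxyl group on C4. Going round, the atoms H9, O9, C4, C8, C7 and C2 make up the ring of six reacting atoms.

B: What must happen to reach `CCC(C)=C=N` and `O=C=O`?

A: C2-H9 forms. O9-H9 breaks, and C4-C8 breaks too. In the drawing C7-C2 drops to a single bond, while C8-C7 rises to a double bond and C4-O9 rises to a double bond.

B: What would one expect from the structures alone?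

A: The forecaster reasoned that moving the hydrogen across the ring is the cheap part and would begin while the carboxyl carbon is still attached. It thought that the carbon-carbon cleavage is the costly part, so it should come only once the alkene double bond has partly shifted. The forecaster expected one transition state and no intermediate.

B: And the position of that transition state?

A: The forecaster argued that conjugation is given up and that the cumulated product is no great prize, so the saddle point should lie past the midpoint. For the height it reasoned by analogy with related decarboxylations of unsaturated acids, and it thought that the imine would help somewhat.

B: Then walk the path. Conventions before anything else.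

A: Two of them: energies are given in electronic energy at B3LYP-D3(BJ)/def2-SVP in the gas phase, unless something else is named, and a barrier is counted from the minimum at the reactant end of the path. Also, the charges are IAO charges and the bond orders are of Wiberg's kind, in the IAO basis.

B: Where do the three bonds stand at the start of the stretch?

A: Look at the gap from H9 to C2 and at the link to the carboxyl carbon: at 2% of the stretch of the path in which the bonds change the electronic energy at B3LYP-D3(BJ)/def2-SVP in the gas phase is 10.1 kcal/mol above the minimum at the reactant end of the path, with C2-H9 at 1.83 Å (bond order 0.07), O9-H9 at 0.99 Å (0.75), C4-C8 at 1.58 Å (0.89).

B: How is the hydrogen handed over, from the oxygen's side and from the carbon's side?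

A: For the two bonds to H9, along the path O9-H9 and C2-H9 change together.

B: Against the carbon-carbon bond, then?

A: The blind forecast that C2-H9 would change before C4-C8 along the path holds: along the path C2-H9 changes before C4-C8.

B: Now the top of the climb.

A: The path passes over a barrier in electronic energy above the minimum at the reactant end of the path at B3LYP-D3(BJ)/def2-SVP in the gas phase that comes to 38.3 kcal/mol. On the same geometries the second method yields a barrier in electronic energy above the minimum at the reactant end of the path at ωB97M-V/def2-TZVP//B3LYP-D3(BJ)/def2-SVP in the gas phase that comes to 44.3 kcal/mol.

B: How did the blind number do?

A: On the height, the blind forecast of 38.0 kcal/mol for the barrier in electronic energy above the minimum at the reactant end of the path at B3LYP-D3(BJ)/def2-SVP in the gas phase came out 0.3 kcal/mol too low, which counts as a hit.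

B: And where along the bond changes does the saddle point sit?

A: As to its place: the blind forecast that the transition state would be late does not hold: judged by how far the bond changes have come, the transition state is central.

B: Past the top, what is left to watch?

A: The hydrogen's new home on C2 and the departing carbon dioxide: at 76% of the stretch of the path in which the bonds change the electronic energy at B3LYP-D3(BJ)/def2-SVP in the gas phase is 26.7 kcal/mol above the minimum at the reactant end of the path, with C2-H9 at 1.10 Å (bond order 0.86), O9-H9 at 1.92 Å (0.04), C4-C8 at 2.08 Å (0.23).

B: Any resting place on the way?

A: Regarding the profile as a whole, the blind forecast that the path would run in one stage holds: the path has a single stage.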